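Student: In this rearrangement a four-membered ring turns into a five-membered one; which bonds do the work, and where along the way does the energy peak?

Tutor: Let us begin with what the drawing shows. The reactant is `C[N:6]1N=[C:9](N)[C:8]1(C)[C-:5]=[NH2+:3]`. Its ring has four atoms: N6, the unlabelled nitrogen next to it, C9 and C8. N6 carries a methyl group. C9 is double-bonded to the unlabelled ring nitrogen and bears an amino group. C8 is the saturated corner of the ring: it is bonded to N6, to C9, to a methyl group and to C5, which lies outside the ring. C5 is drawn with a negative formal charge and a double bond to N3, and N3 carries two hydrogens and a positive formal charge.

Now the product, `C[n:6]1n[c:9](N)[c:5]([NH2:3])[c:8]1C`. Here the ring has five atoms, and C5 is one of them, placed between C9 and C8. N3 has turned into a plain amino group on C5, and both formal charges are gone. Every substituent is still on the atom it started on.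

Comparing the two drawings, C9-C5 forms and C9-C8 breaks. C9 thus moves from C8 to the neighbouring atom C5, and while it does so the three carbons C9, C8 and C5 make up a ring of three atoms. The other changes in the drawing concern how the double bonds are spread over the new ring.

That leaves three questions. Where on the path is the top of the energy curve? How high is it? And is the old bond of C9 given up while the new one is made, or are these separate events?

Two conventions are needed to follow the path. For energies, unless something else is named, an energy here is an electronic energy at B3LYP-D3(BJ)/def2-SVP in the gas phase, and a barrier is counted from the minimum at the reactant end of the path. For the bonds, the bond orders are of Wiberg's kind, in the IAO basis.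

Look at C9 near the summit and ask how it is held by its two carbon partners: at 25% of the stretch of the path in which the bonds change the electronic energy at B3LYP-D3(BJ)/def2-SVP in the gas phase is 19.8 kcal/mol above the minimum at the reactant end of the path, with C9-C5 at 1.82 Å (bond order 0.48), C9-C8 at 1.72 Å (0.56). As for the place of the summit itself, the transition state lies at 24% of the stretch of the path in which the bonds change.

How high is the climb? The path's own curve gives a barrier of 19.8 kcal/mol in electronic energy above the minimum at the reactant end of the path at B3LYP-D3(BJ)/def2-SVP in the gas phase. A single-point energy on the same geometries gives a barrier of 20.9 kcal/mol in electronic energy above the minimum at the reactant end of the path at ωB97M-V/def2-TZVP//B3LYP-D3(BJ)/def2-SVP in the gas phase.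

Next, look beyond the summit, toward the product end. There the things to check are whether C9 still has any hold on C8, what its link to C5 has become, and where the energy stands relative to the start: at 76% of the stretch of the path in which the bonds change the electronic energy at B3LYP-D3(BJ)/def2-SVP in the gas phase is -31.8 kcal/mol above the minimum at the reactant end of the path, with C9-C5 at 1.46 Å (bond order 1.07), C9-C8 at 2.19 Å (0.02).

The question of order remains. Each bond has a point at which its change can be located. For the new bond, C9-C5 reaches half of its change at 31% of the stretch of the path in which the bonds change. For the old one, C9-C8 reaches half of its change at 28% of that stretch. On the sequence of the two events the calculation's finding is that along the path C9-C8 and C9-C5 change together.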